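What can be read off the drawing alone? The reactant `C1CC1[C@@H:7]1[CH:2]=[CH:4][CH:3]=[CH:5]1` is a five-membered carbon ring. One ring carbon, C7, is saturated. It carries the hydrogen H7 and a cyclopropyl group. On either side of C7 stand C2 and C5, each the outer end of a double bond as drawn, and C4 and C3 complete the ring. In the product `C1CC1[C:7]1=[CH:2][CH:4]=[CH:3][CH2:5]1` the hydrogen sits on C5, and the cyclopropyl group is attached to a double-bond carbon.

Which bonds have to change? H7-C7 breaks and H7-C5 forms. C7-C2 rises to a double bond, and so does C4-C3. C2-C4 drops to a single bond, and so does C3-C5. The three-membered ring is drawn alike on both sides.

What would one say without a calculation? The forecaster pictured the hydrogen bridging C7 and C5 at the saddle point, so it expected the two bonds to hydrogen to change together. The forecaster reasoned that such a shared hydrogen should give a path in one stage with one transition state. It thought that no charge would develop, so the climb should come mainly from stretching the bond to hydrogen. The forecaster argued that the cyclopropyl group could conjugate with the diene only in the product, and that this should make the product the more stable side. The forecaster inferred that the transition state would be early and that the barrier should be somewhat reduced.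

A sceptic wants conventions fixed ahead of any value. For the energies, the level is B3LYP-D3(BJ)/def2-SVP in the gas phase and the energies are given in electronic energy, unless something else is named; a barrier is counted from the minimum at the reactant end of the path. For the bonding, charges are IAO charges and bond orders are Wiberg bond orders in the IAO basis.

Now the path, from the reactant end. The thing to look at is the position of H7 between its two carbons, and what that position costs. Partway up, 27% into the stretch of the path in which the bonds change, the electronic energy at B3LYP-D3(BJ)/def2-SVP in the gas phase stands at 16.9 kcal/mol above the minimum at the reactant end of the path; H7-C5 is 1.59 Å long (bond order 0.15), H7-C7 is 1.17 Å long (0.72).

How high is the top? The path's own summit amounts to a 23.6 kcal/mol barrier in electronic energy above the minimum at the reactant end of the path at B3LYP-D3(BJ)/def2-SVP in the gas phase. A second functional on the same geometry yields a 23.9 kcal/mol barrier in electronic energy above the minimum at the reactant end of the path at ωB97M-V/def2-TZVP//B3LYP-D3(BJ)/def2-SVP in the gas phase. As for the height, the blind forecast of 25.0 kcal/mol for the barrier in electronic energy above the minimum at the reactant end of the path at B3LYP-D3(BJ)/def2-SVP in the gas phase came out 1.4 kcal/mol too high, which counts as a hit.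

Where on the path does that summit stand? By the calculation, the transition state lies at 50% of the stretch of the path in which the bonds change. There at the transition state, H7-C7 and H7-C5 are about equally far along. On the location: the blind forecast that the transition state would be early does not hold: judged by how far the bond changes have come, the transition state is central.

Is there a sequence in the two bonds to hydrogen? The midpoints of their changes are what has to be known. In the computed path H7-C7 reaches half of its change at 49% of the stretch of the path in which the bonds change, and H7-C5 reaches half of its change at 52% of that stretch. The blind forecast that the two bonds would change together along the path is left without a verdict here.

What remains is the product end. Again the question is where H7 stands and what energy is left. Close to the end, 98% into the stretch of the path in which the bonds change, the electronic energy at B3LYP-D3(BJ)/def2-SVP in the gas phase stands at 3.6 kcal/mol above the minimum at the reactant end of the path; H7-C5 is 1.13 Å long (bond order 0.86), H7-C7 is 1.87 Å long (0.04).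

Does anything interrupt the way across? Regarding the form of the profile, the blind forecast that the path would run in one stage holds: the path runs in one stage.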